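`[F:6][C:8][F:7].CC(C)(c1ccccc1)[C:5]#[CH:3]>>CC(C)(c1ccccc1)[C:5]1=[CH:3][C:8]1([F:6])[F:7]`

`[F:6][C:8][F:7].CC(C)(c1ccc(Br)cc1)[C:5]#[CH:3]>>CC(C)(c1ccc(Br)cc1)[C:5]1=[CH:3][C:8]1([F:6])[F:7]`

Each of the two reactions drawn here, read from left to right, is an addition of a singlet carbene to an alkyne (a cyclopropene forms).

In both the phenyl member and the 4-bromophenyl member, the carbene is difluorocarbene: C8 carries F6 and F7 and has no other substituent. The partner in both is a terminal alkyne. C3 carries a hydrogen, and C5 carries a quaternary carbon that bears two methyl groups and a benzene ring. Two bonds form in each reaction, C8-C3 and C8-C5, and no bond breaks as drawn. C3-C5 is drawn triple in the alkyne and double in the product.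

The one change is on the benzene ring. Take the ring carbon opposite the attachment to the quaternary carbon: the phenyl member has a hydrogen there, and the 4-bromophenyl member has a bromine atom. The bromine therefore sits on no atom that gains a bond and on no atom next to one. Between it and C5 lie the quaternary carbon and four ring carbons.

Each product is a cyclopropene, a three-membered ring with one double bond. In it, C8 is the ring carbon with both fluorines, and C5 is the alkene carbon that holds the quaternary carbon. The phenyl member's product keeps the plain ring on that carbon, and the 4-bromophenyl member's product keeps the brominated one.

The zero of both barriers is the separated molecules; a gap is called only where it is larger than 1.0 kcal/mol; the geometries come from B3LYP-D3(BJ)/def2-SVP for both kinds of energy, the harmonic frequencies from the same level; all barriers here come from one level, B3LYP-D3(BJ)/def2-SVP, in the gas phase; a free energy here means 298.15 K and an ideal gas at 1 atm for every molecule; the free energy, unlike the electronic energy, counts that two separate molecules give up free motion to reach one saddle point.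

In electronic energy one finds a barrier of 5.7 kcal/mol for the phenyl member and of 4.2 kcal/mol for the 4-bromophenyl member: the 4-bromophenyl member has the lower barrier, by 1.5 kcal/mol.

The phenyl member's barrier stands at 17.4 kcal/mol and the 4-bromophenyl member's at 16.3 kcal/mol in free energy; the 4-bromophenyl member's is the lower by 1.1 kcal/mol.

Between electronic energy and free energy the two barriers move by +11.7 kcal/mol (the phenyl member) and +12.1 kcal/mol (the 4-bromophenyl member); the gap, the 4-bromophenyl member's barrier less the phenyl member's, goes from -1.5 kcal/mol to -1.1 kcal/mol: a move of 0.4 kcal/mol.

Taking the counted pairs of the class together, 79 pairs of 36 reactions, barriers move by 11.8 kcal/mol in the median, gaps by 0.2 kcal/mol, each taken without its sign; in eight of ten pairs the gap moves by 0.5 kcal/mol at most; the order that is called in electronic energy, in 33 pairs, stands in free energy in 30, is turned round in none and is too close to call in 3; this pair is among those counted.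

When a further pair of the class is taken up, the estimate of the gap in free energy is the gap in electronic energy, to within 0.5 kcal/mol in eight cases of ten; a barrier by itself moves by 11.8 kcal/mol in the median, at least twice as far as a gap (0.2 kcal/mol); these numbers leave aside how near the harmonic treatment comes to the truth.

This pair's gap moves by 0.4 kcal/mol, within the allowance of 0.5 kcal/mol; the order of the two holds, with the 4-bromophenyl member the lower in electronic energy as in free energy.

How often such an estimate holds was counted on some computed cases of the class; for further cases it may hold less often.

Outside that comparison, on the same geometries, the more reliable ωB97M-V/def2-TZVP gives electronic barriers of 12.2 kcal/mol for the phenyl member and 11.2 kcal/mol for the 4-bromophenyl member.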